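Two methyl groups sit on the reacting carbons in `C1[C@@H]2O[C@H:7]([CH3:5])[C@:4]12[CH3:6]>>C1[C@H](O[CH:7]=[CH2:5])[C:4]1=[CH2:6].[H][H]`: C5 on C7 and C6 on C4. A hydrogen-hydrogen bond forms, a carbon-carbon bond breaks, two carbon-hydrogen bonds break and two carbon-carbon single bonds become double bonds: this pattern the step shares with the other members of its class, steps that start from one molecule, all from two public data sets, all recomputed at one level. Membership goes by the changing bonds and by which of them share an atom, not by what else the molecule bears; the largest member has 8 non-hydrogen atoms.

The reactant is a small bicycle with five ring atoms. A four-membered ring of C7, C4, the oxygen and a methine carbon shares its bond between C4 and that methine carbon with a three-membered ring, which a methylene carbon closes. C7 bears one hydrogen and its methyl group, and its two ring neighbours are the oxygen and C4. C4 carries no hydrogen: its four neighbours are C7, C6, the methine carbon and the methylene carbon. H5 is one of the hydrogens of the methyl group C5, and H6 is one of the hydrogens of the methyl group C6.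

C7-C4 breaks, and the four-membered ring is gone. C5-H5 breaks, C6-H6 breaks and H5-H6 forms: molecular hydrogen is the other product. C5-C7 rises to a double bond, and C4-C6 rises to a double bond. At the saddle point the reacting atoms H5, C5, C7, C4, C6 and H6 form a ring of six atoms. The organic product is a vinyl ether of the methine carbon, with its vinyl group built from C7 and C5, and C4 now bears the exocyclic methylene C6. C7 bears the oxygen and one hydrogen, and C5 and C6 bear two hydrogens each.

B3LYP-D3(BJ)/def2-SVP for energies, geometries and harmonic frequencies alike, an ideal gas at 298.15 K and 1 atm; in this class one molecule passes through the saddle point, and barriers count from the minimum at the reactant end of the path. Three terms lead from the electronic barrier to the free energy of activation: zero-point energy, thermal enthalpy, and minus the temperature times the entropy, each as a change. In free energy the barrier of this step reads 88.5 kcal/mol, in electronic energy 94.6 kcal/mol: they differ by the correction, -6.1 kcal/mol. Four in five of 32 counted steps of the class show a correction from -8.3 kcal/mol to -5.2 kcal/mol, median -7.0 kcal/mol; this step's correction lies inside that range. On a further step of the class take 7.0 kcal/mol off the electronic barrier and keep a margin of 1.8 kcal/mol: that held in at least four of five counted steps. Checked on this step itself: 87.6 kcal/mol from the rule, 88.5 kcal/mol from the calculation, a distance of 0.9 kcal/mol, inside the margin. For steps of this kind the more reliable ωB97M-V/def2-TZVP puts the electronic barrier about 8 kcal/mol higher than B3LYP-D3(BJ)/def2-SVP does, which would make it about 103 kcal/mol for this step.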